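Read the groups off the reacting atoms in `Br[C:3]#[CH:7].C[BH:1]C>>C[B:1](C)[C:3](Br)=[CH2:7]`. The alkyne `[CH:7]#[C:3]Br` is bromoacetylene: C3 carries the bromine atom, C7 carries one hydrogen, and a triple bond joins these two carbons. The borane `C[BH:1]C` is dimethylborane: B1 carries two methyl groups and the hydrogen H1. As drawn, from left to right, this step is a hydroboration of an alkyne by a free monomeric borane, boron and hydrogen adding to one side over four centres. The new bond C3-B1 puts boron on the carbon that carries bromine, and the new bond C7-H1 gives the other carbon a second hydrogen. B1-H1 breaks, and C3-C7 drops to a double bond. In the product `[CH2:7]=[C:3](Br)[B:1](C)C`, C3 bears bromine and the dimethylboryl group, and C7 is a methylene end. On geometries from B3LYP-D3(BJ)/def2-SVP throughout: electronic energies in the gas phase, with barriers from the separated molecules. 3.6 kcal/mol at M06-2X/def2-TZVP, 3.3 kcal/mol at ωB97M-V/def2-TZVP: this step's barrier moves by -0.3 kcal/mol between the two. Eight of ten of the 67 steps of its class computed alike show a move between -1.3 kcal/mol and -0.2 kcal/mol, with a median of -0.5 kcal/mol: this step lies inside that span. The class's median move is small, -0.5 kcal/mol, so it is the allowance that counts; the barrier at ωB97M-V/def2-TZVP of a next step computed alike is estimated by its barrier at M06-2X/def2-TZVP with the class's median added, give or take 0.8 kcal/mol: of the steps counted, eight of ten or more bear that out. Left as it stands, this step's 3.6 kcal/mol at M06-2X/def2-TZVP lies 0.3 kcal/mol from its barrier at ωB97M-V/def2-TZVP; adding the median gives 3.1 kcal/mol and leaves 0.2 kcal/mol: within the allowance. This step belongs to the 67 steps counted.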